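Look at the groups around the reacting atoms in this drawing: `C1COC([N+:2](=[CH2:3])[CH-:5]/[CH:10]=[CH:1]\[CH3:7])O1>>C1COC([N:2]([CH3:3])/[CH:5]=[CH:10]\[CH:1]=[CH2:7])O1`. The step drawn here, read from left to right, is a [1,6] shift of hydrogen from a methyl group, cis to the dipole on the far carbon of the vinyl group, to the methylene end of a vinyl azomethine ylide, giving an N-methyl-1-aminodiene.

What sits on N2? Three groups: the methylene carbon C3, the chain carbon C5, and a five-membered ring with two oxygen atoms, attached through the ring carbon that lies between those oxygens. N2 carries the formal positive charge and C5 the formal negative charge. Along the chain from C5 stand C10 and C1, joined by a double bond. C1 bears the methyl carbon C7, and H7 is one of the hydrogens of that methyl group. Which bonds change? H7-C7 breaks and H7-C3 forms. N2-C3 drops to a single bond, C10-C5 rises to a double bond, C1-C10 drops to a single bond, and C7-C1 rises to a double bond. What is new in the product? A neutral N2 now bears a methyl group, C3, and a diene runs from C5 to the methylene end C7.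

In this class one molecule passes through the saddle point; level, geometries and harmonic frequencies: B3LYP-D3(BJ)/def2-SVP, gas phase; both barriers count from the reactant at its lowest located minimum. No vibration is ever at rest; what all of them keep at absolute zero is the zero-point energy, and its change enters the barrier. -1.3 kcal/mol: that is the correction of this step, whose barrier is 4.9 kcal/mol in electronic energy and 3.6 kcal/mol with zero-point energy. A median correction of -1.6 kcal/mol comes from 127 counted steps of the class; the range -2.1 kcal/mol to -1.2 kcal/mol covers four of five; the step told here lies inside that range. Taking 1.6 kcal/mol off the electronic barrier of each of these steps gave the one with zero-point energy to within 0.5 kcal/mol in at least four cases in five: the margin to keep. 4.9 kcal/mol less 1.6 kcal/mol leaves 3.3 kcal/mol; computed: 3.6 kcal/mol; the gap, 0.3 kcal/mol, lies inside the margin.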